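How high is the barrier of this step, and what value does it take in each kind of energy?

In `Br[C:8]([CH:9]=[CH2:6])=[CH2:3].O=[N+]([O-])c1cccc(C[CH:1]=[O:5])c1>>O=[N+]([O-])c1cccc(C[C@H:1]2[CH2:6][CH:9]=[C:8](Br)[CH2:3][O:5]2)c1`, bromine sits on C8 of the diene chain C3, C8, C9, C6, and the carbonyl carbon C1 carries O5 and a methylene group leading to a ring with a nitro group. Two bonds form, C6-C1 and C3-O5, and the new ring of the product has six atoms: C1, C6, C9, C8, C3 and O5. C1-O5 drops to a single bond, C8-C3 drops to a single bond, C6-C9 drops to a single bond, and C9-C8 rises to a double bond.

As drawn, from left to right, this step is a hetero-Diels-Alder reaction of a diene with a heterodienophile.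

From these structures the forecaster reasoned that a carbonyl would be a poorer partner than an alkene for an unactivated diene. Its carbon-oxygen pi bond should be strong, and its orbital match with the diene should be modest. The forecaster judged that bromine would do little to activate the diene termini, and that the nitro group would be too remote to perturb the carbonyl. With no acid present to activate the carbonyl, the barrier should stand well above that with an alkene partner. On the product side, the forecaster reasoned that two pi bonds would be traded for two sigma bonds, and that the diene would give up its conjugation. The step should release energy clearly, though less than an all-carbon ring closure would, since the carbon-oxygen pi bond should cost much to give up.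

For the numbers that follow, unless something else is named, an energy here is an electronic energy at ωB97M-V/def2-TZVP on geometries from B3LYP-D3(BJ)/def2-SVP in the gas phase and a barrier is counted from the separated molecules. The transition state computed for this step is the exo one. The calculation finds a 25.5 kcal/mol barrier at ωB97M-V/def2-TZVP//B3LYP-D3(BJ)/def2-SVP in the gas phase, in electronic energy, above the separated molecules. The blind forecast of 34.0 kcal/mol for the barrier in electronic energy above the separated molecules at ωB97M-V/def2-TZVP//B3LYP-D3(BJ)/def2-SVP in the gas phase turned out 8.5 kcal/mol too high.

Counting zero-point energy, the same saddle point shows a 27.7 kcal/mol barrier at ωB97M-V/def2-TZVP//B3LYP-D3(BJ)/def2-SVP in the gas phase, in electronic energy with zero-point energy, above the separated molecules. In enthalpy the step has a 26.8 kcal/mol barrier at ωB97M-V/def2-TZVP//B3LYP-D3(BJ)/def2-SVP in the gas phase, in enthalpy, above the separated molecules. Passing to free energy, the step shows a 41.4 kcal/mol barrier at ωB97M-V/def2-TZVP//B3LYP-D3(BJ)/def2-SVP in the gas phase, in free energy (harmonic, 1 atm), above the separated molecules.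

The treatment of low modes after Grimme gives each vibration an entropy between that of a harmonic oscillator and that of a free rotor, the softer the vibration the closer to the rotor, while zero-point energy and enthalpy stay harmonic. The saddle point then carries a 42.5 kcal/mol barrier at ωB97M-V/def2-TZVP//B3LYP-D3(BJ)/def2-SVP in the gas phase, in free energy (low modes after Grimme, 1 atm), above the separated molecules. For the other standard state, the harmonic free energy gives a 39.5 kcal/mol barrier at ωB97M-V/def2-TZVP//B3LYP-D3(BJ)/def2-SVP in the gas phase, in free energy (harmonic, 1 M), above the separated molecules. The low-mode treatment there gives a 40.6 kcal/mol barrier at ωB97M-V/def2-TZVP//B3LYP-D3(BJ)/def2-SVP in the gas phase, in free energy (low modes after Grimme, 1 M), above the separated molecules.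

The step ends on a -21.1 kcal/mol reaction energy at B3LYP-D3(BJ)/def2-SVP in the gas phase, in electronic energy, between the minima at the two ends of the path. The path also carries a -23.9 kcal/mol reaction energy at ωB97M-V/def2-TZVP//B3LYP-D3(BJ)/def2-SVP in the gas phase, in electronic energy, between the minima at the two ends of the path. The step further shows a -30.2 kcal/mol reaction energy at ωB97M-V/def2-TZVP//B3LYP-D3(BJ)/def2-SVP in the gas phase, in electronic energy, between the separate, relaxed molecules of the two sides. The blind forecast of -20.0 kcal/mol for the reaction energy in electronic energy between the separate, relaxed molecules of the two sides at ωB97M-V/def2-TZVP//B3LYP-D3(BJ)/def2-SVP in the gas phase turned out 10.2 kcal/mol too high.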